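Student: What happens to the atoms in `COC(=O)[N-:7][N+:1](C)=[CH2:6].FC(F)C[C:4]#[CH:3]>>COC(=O)[N:7]1[N:1](C)[CH2:6][C:4](CC(F)F)=[CH:3]1`?

Tutor: Let us start with the drawing and go atom by atom. In `COC(=O)[N-:7][N+:1](C)=[CH2:6]`, N7 carries a formal negative charge and also the ester group, a carbonyl with a methoxy group on it. Its neighbour N1 carries a formal positive charge and a methyl group, and it is joined by a double bond to C6, a methylene end. In `FC(F)C[C:4]#[CH:3]`, C4 and C3 share the triple bond. C3 is the terminal carbon and keeps its one hydrogen, while C4 carries the difluoroethyl group, a methylene with a carbon bearing two fluorines next to it.

Now compare the two sides of the arrow. C6 is bonded to C4 on the right, and N7 is bonded to C3, so two bonds form: C6-C4 and N7-C3. The drawn product holds a five-membered ring with its two nitrogens side by side. C6-N1 drops to a single bond, and C4-C3 is drawn double on the right, where it was triple on the left. The formal charges are gone from the product as drawn. The ester group stays on N7, the methyl group on N1 and the difluoroethyl group on C4.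

The step drawn here, read from left to right, is a 1,3-dipolar cycloaddition of an azomethine imine to an alkyne. The path runs in one stage.

To follow it along the path we need two conventions. Unless something else is named, an energy here is an electronic energy at B3LYP-D3(BJ)/def2-SVP in the gas phase and a barrier is counted from the complex of the two partners. Bond orders are Wiberg bond orders in the IAO basis and charges are IAO charges.

Take C6 and C4, and N7 and C3: how far apart do they stand at the opening of the stretch? 1% of the way along the stretch of the path in which the bonds change, the electronic energy at B3LYP-D3(BJ)/def2-SVP in the gas phase lies 4.5 kcal/mol above the complex of the two partners; C6-C4 measures 2.79 Å (bond order 0.05), N7-C3 measures 2.53 Å (0.07).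

Where does the transition state lie? The transition state is reached at 36% of the stretch of the path in which the bonds change. Look again at the two pairs, now as C6-C4 and N7-C3. 36% of the way along the stretch of the path in which the bonds change, the electronic energy at B3LYP-D3(BJ)/def2-SVP in the gas phase lies 9.9 kcal/mol above the complex of the two partners; C6-C4 measures 2.31 Å (bond order 0.27), N7-C3 measures 2.21 Å (0.27). The path goes on beyond the point at 36% of that stretch: the energy there is still 70.1 kcal/mol above the minimum at the product end of the path. For the step as a whole, the calculation gives a reaction energy of -60.2 kcal/mol in electronic energy between the minima at the two ends of the path at B3LYP-D3(BJ)/def2-SVP in the gas phase.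

How high is the climb to that transition state? The climb comes out as a 9.9 kcal/mol barrier in electronic energy above the complex of the two partners at B3LYP-D3(BJ)/def2-SVP in the gas phase. Right beside it stands a 13.5 kcal/mol barrier in electronic energy above the complex of the two partners at ωB97M-V/def2-TZVP//B3LYP-D3(BJ)/def2-SVP in the gas phase.

And how far have the two forming bonds come at the transition state? The two forming bonds have made 26% of their change in bond order at the transition state, on average: by that measure (under 40% early, over 60% late) it is early; where it lies on the way, in per cent of the stretch, is another measure.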